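Which groups sit on the reacting atoms? In `O=[N+]([O-])c1ccc([C:2]#[N+:4][O-:8])cc1` the carbon C2 carries a phenyl ring with a nitro group opposite, and it is joined through N4 to the terminal oxygen O8, which bears the formal negative charge. In `COC(=O)[C:5]#[C:1]C(F)(F)F` the triple bond C5-C1 has a methyl ester group on C5 and a trifluoromethyl group on C1.

What must happen? C2-C5 forms and O8-C1 forms, and the reacting atoms close a ring of five atoms. The result is `COC(=O)[c:5]1[c:2](-c2ccc([N+](=O)[O-])cc2)[n:4][o:8][c:1]1C(F)(F)F`, with the aryl group and the ester group on neighbouring ring carbons.

What would one expect from the structures alone? The forecaster reasoned that both groups on the alkyne pull electrons and should make it receptive to the oxygen end of the other partner. It thought that the nitro group would weaken that partner as a donor, so that the electronic pairing should be only middling. The forecaster argued that the size of the two alkyne substituents and the bending of both linear partners would add to the climb. For the reaction energy, the forecaster reasoned that two pi bonds would be exchanged for two sigma bonds in a stabilised heterocycle, and it expected a strongly negative value.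

How are the energies counted? Throughout, barriers are counted from the separated molecules; unless something else is named they are given in electronic energy, in the gas phase, at ωB97M-V/def2-TZVP//B3LYP-D3(BJ)/def2-SVP.

How high is the saddle point on that footing? The calculation finds an 8.0 kcal/mol barrier in electronic energy above the separated molecules at ωB97M-V/def2-TZVP//B3LYP-D3(BJ)/def2-SVP in the gas phase. The blind forecast of 14.0 kcal/mol for the barrier in electronic energy above the separated molecules at ωB97M-V/def2-TZVP//B3LYP-D3(BJ)/def2-SVP in the gas phase lies 6.0 kcal/mol over the calculated value.

Where does the product lie? The ring closure comes with a reaction energy of -88.3 kcal/mol in electronic energy between the separate, relaxed molecules of the two sides at ωB97M-V/def2-TZVP//B3LYP-D3(BJ)/def2-SVP in the gas phase. On this energy, the blind forecast of -62.0 kcal/mol for the reaction energy in electronic energy between the separate, relaxed molecules of the two sides at ωB97M-V/def2-TZVP//B3LYP-D3(BJ)/def2-SVP in the gas phase lies 26.3 kcal/mol over the calculated value.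

What does the kind of energy do to the barrier? Zero-point energy is the vibrational energy that a molecule keeps even in its lowest vibrational state. With it included the same saddle point stands for an 8.4 kcal/mol barrier in electronic energy with zero-point energy above the separated molecules at ωB97M-V/def2-TZVP//B3LYP-D3(BJ)/def2-SVP in the gas phase. The enthalpy version is an 8.2 kcal/mol barrier in enthalpy above the separated molecules at ωB97M-V/def2-TZVP//B3LYP-D3(BJ)/def2-SVP in the gas phase. Free energy is another matter: going from electronic energy to free energy (harmonic, 1 atm) at B3LYP-D3(BJ)/def2-SVP in the gas phase raises the barrier, counted from the separated molecules, by 14.5 kcal/mol. The harmonic treatment yields a 22.4 kcal/mol barrier in free energy (harmonic, 1 atm) above the separated molecules at ωB97M-V/def2-TZVP//B3LYP-D3(BJ)/def2-SVP in the gas phase. Handling the low modes differently leads to a 23.1 kcal/mol barrier in free energy (low modes after Grimme, 1 atm) above the separated molecules at ωB97M-V/def2-TZVP//B3LYP-D3(BJ)/def2-SVP in the gas phase. Changing the standard state of that last number leaves a 21.2 kcal/mol barrier in free energy (low modes after Grimme, 1 M) above the separated molecules at ωB97M-V/def2-TZVP//B3LYP-D3(BJ)/def2-SVP in the gas phase.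

From where else can the count start? The two partners form a complex on their way to the saddle point, and from it the climb is a 14.5 kcal/mol barrier in electronic energy above the complex of the two partners at ωB97M-V/def2-TZVP//B3LYP-D3(BJ)/def2-SVP in the gas phase. In free energy the same start gives a 15.3 kcal/mol barrier in free energy (low modes after Grimme, 1 atm) above the complex of the two partners at ωB97M-V/def2-TZVP//B3LYP-D3(BJ)/def2-SVP in the gas phase. As for the distance between the two zeros, counted from the complex of the two partners the barrier in electronic energy at B3LYP-D3(BJ)/def2-SVP in the gas phase is 8.7 kcal/mol higher than counted from the separated molecules. The depth of the complex is no sharp number here: in a double-zeta basis close partners borrow each other's basis functions, and that lowers both the complex and the transition state by a few kcal/mol against the separated molecules.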